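Start with the bonds to be made and broken, by their atom labels, in `CC(=O)c1ccc([C:5]#[N+:3][CH2-:2])cc1.COC(=O)[C:7]#[N:1]>>COC(=O)[C:7]1=[N:1][CH2:2][N:3]=[C:5]1c1ccc(C(C)=O)cc1`. The step drawn here, read from left to right, is a 1,3-dipolar cycloaddition of a nitrile ylide to a cyano group.

Two bonds have to be made, C5-C7 and C2-N1, and neither partner gives up an atom. The left-hand partner is the nitrile ylide, a chain of three heavy atoms: C5, N3 and C2. C5 is the nitrile carbon, tied to N3 by a triple bond; N3 carries the formal positive charge and C2, a methylene end, the formal negative charge. The aryl ring on C5 is a benzene ring with an acetyl group para to that carbon. The other partner is methyl cyanoformate: C7 and N1 make up the cyano group, C7 carries the methyl ester directly, and N1 is the bare end of the molecule.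

C5-C7 joins the nitrile carbon of the ylide to the cyano carbon. C2-N1 joins the methylene end to the cyano nitrogen. The product is one neutral molecule with a five-membered ring of C5, C7, N1, C2 and N3. C7-N1, a triple bond on the left, is a double bond in that ring, and C5 and N3 are joined by a double bond in place of their triple bond. No link between atoms is gone entirely; what is gone is one bond of each triple bond, and both formal charges with it. C2 is now a saturated ring carbon with its two hydrogens, standing between the two ring nitrogens.

Throughout this class two molecules become one; the two reaction energies told here are taken between the separate, relaxed molecules of the two sides, as the product side's energy less the reactant side's; everything here is at B3LYP-D3(BJ)/def2-SVP in the gas phase, the geometries and harmonic frequencies too. The electronic reaction energy of this step, -65.5 kcal/mol, becomes -60.4 kcal/mol with zero-point energy: the correction amounts to +5.1 kcal/mol. Zero-point energy is what vibrations hold even at absolute zero, and the correction is its change from the reactant side to the product side; one molecule made from two has more vibrations than the two had together. Across all classes, over 30,156 computed steps in which two molecules become one (none larger than 28 non-hydrogen atoms), the middle one of the corrections is +4.5 kcal/mol; four in five stay between +3.4 kcal/mol and +5.6 kcal/mol; where no class is known, the rule by the count of molecules serves: add 4.5 kcal/mol to the electronic reaction energy and keep a margin of 1.1 kcal/mol. That count is mostly of cycloadditions, though, and a whole class of any kind can lie outside its margin. Narrowed to this class (54 counted steps) the median correction is +5.3 kcal/mol and four in five fall between +5.0 kcal/mol and +5.9 kcal/mol; the step told here stands inside that range. The class's rule gives a further step's reaction energy with zero-point energy as its electronic reaction energy plus 5.3 kcal/mol, and its margin is 0.6 kcal/mol, and at least four in five of the counted corrections lie that near the median; the two margins come from how far the corrections scatter; the error of the level itself is in neither. Worked on this step, the rule by the count of molecules gives -61.0 kcal/mol; the calculation has -60.4 kcal/mol; the two lie 0.6 kcal/mol apart, inside the count's margin of 1.1 kcal/mol. By the class's median, -65.5 kcal/mol plus 5.3 kcal/mol, the estimate for this step is -60.2 kcal/mol: a gap of 0.2 kcal/mol to the computed -60.4 kcal/mol, inside the class's margin of 0.6 kcal/mol; here the class's rule comes nearer.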